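I look at the reaction as drawn: `C([CH:1]=[O:5])[CH2:2][NH2:4]>>[H]/[N:4]=[CH:2]/C[CH2:1][OH:5]`. I read the two ends of the chain. C1 is the aldehyde carbon, and it carries O5 as its double-bonded oxygen. C2 is a methylene carbon, and it carries the amino nitrogen N4. One unlabelled carbon stands between C1 and C2. That makes a chain of three carbons, with oxygen at one end and nitrogen at the other.

Now the changes. H2 is on C2 and ends on C1. H4 is on N4 and ends on O5. So C2-H2 and N4-H4 break, while C1-H2 and O5-H4 form. C2-N4 rises to a double bond, and C1-O5 drops to a single bond. The amine end becomes an imine, and the aldehyde end becomes an alcohol. All of this is one step. At the saddle point the reacting atoms form a ring of six atoms.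

The saddle point and the minima on both sides were optimised at B3LYP-D3(BJ)/def2-SVP. Every other level I use is a single point on those structures.

So I have three questions. How high is the barrier? What is the reaction energy? How far do these numbers differ from level to level?

Barriers are counted from the minimum at the reactant end of the path; unless something else is named they are given in electronic energy, in the gas phase, at B3LYP-D3(BJ)/def2-SVP. I start with the level of the structures, and the calculation gives a barrier of 54.5 kcal/mol in electronic energy above the minimum at the reactant end of the path at B3LYP-D3(BJ)/def2-SVP in the gas phase. The step comes with a 4.8 kcal/mol reaction energy in electronic energy between the minima at the two ends of the path at B3LYP-D3(BJ)/def2-SVP in the gas phase.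

Next level: B3LYP/def2-SVP, with the basis set kept and the dispersion term gone. The saddle point now comes out with a barrier of 55.1 kcal/mol in electronic energy above the minimum at the reactant end of the path at B3LYP/def2-SVP//B3LYP-D3(BJ)/def2-SVP in the gas phase. For the step I write down a 4.9 kcal/mol reaction energy in electronic energy between the minima at the two ends of the path at B3LYP/def2-SVP//B3LYP-D3(BJ)/def2-SVP in the gas phase. At B3LYP-D3(BJ)/def2-SVP, in electronic energy, the D3(BJ) dispersion term moves the barrier, counted from the minimum at the reactant end of the path, by 0.5 kcal/mol, which counts as about the same.

One level remains, and here I change the functional and the basis set in one move. I note a barrier of 58.6 kcal/mol in electronic energy above the minimum at the reactant end of the path at M06-2X/def2-TZVP//B3LYP-D3(BJ)/def2-SVP in the gas phase. The step itself carries a 3.7 kcal/mol reaction energy in electronic energy between the minima at the two ends of the path at M06-2X/def2-TZVP//B3LYP-D3(BJ)/def2-SVP in the gas phase. Going from B3LYP-D3(BJ)/def2-SVP to M06-2X/def2-TZVP//B3LYP-D3(BJ)/def2-SVP, in electronic energy in the gas phase, raises the barrier, counted from the minimum at the reactant end of the path, by 4.1 kcal/mol.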